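The bonds to be made and broken carry their labels in the reaction `C[Si](C)(C)C/[N:3]=[CH:6]/[CH:5]=[CH:1]\[O:9][C:2](C)=O>>C[Si](C)(C)C[N:3]([C:2](C)=O)/[CH:6]=[CH:5]\[CH:1]=[O:9]`: N3-C2 forms and O9-C2 breaks. The step drawn here, read from left to right, is a 1,5-shift of an acyl group from oxygen to nitrogen. The reactant is an open chain with a different function at each end. At one end stands an enol acetate: O9 is bonded to the vinyl carbon C1 and to C2, the carbonyl carbon of the acetyl group, and C2 also bears a methyl group and a doubly bonded oxygen that carries no label. At the other end stands an imine: N3 is doubly bonded to C6 and singly bonded to the methylene carbon of a trimethylsilylmethyl group. C1, C5 and C6 each bear one hydrogen and no other substituent. C1 and C5 are joined by a double bond, with O9 and C6 drawn on the same side of it, and C5 is joined to C6 by a single bond. Across the N3-C6 double bond, the trimethylsilylmethyl group and C5 are drawn on opposite sides. The silicon atom is separated from N3 by the methylene carbon and takes part in none of the changing bonds. Beyond the transfer of C2, four bonds of the chain change as drawn: C6-C5 rises to a double bond, C1-O9 rises to a double bond, N3-C6 drops to a single bond, and C5-C1 drops to a single bond. The product is an enamide aldehyde: N3 now bears the acetyl group, the methylene carbon and C6, O9 is the aldehyde oxygen on C1, and the new C6-C5 double bond has N3 and C1 on the same side. Electronic energies in the gas phase, barriers from the reactant at its lowest located minimum; both levels on geometries from B3LYP-D3(BJ)/def2-SVP. -0.4 kcal/mol: by so much this step's barrier moves from M06-2X/def2-TZVP, 10.5 kcal/mol, to ωB97M-V/def2-TZVP, 10.1 kcal/mol. Eight of ten of the 96 steps of its class computed alike show a move between -1.8 kcal/mol and -0.5 kcal/mol, with a median of -0.8 kcal/mol: this step lies over the upper end of that span. The barrier at M06-2X/def2-TZVP with the class's median added came within 1.0 kcal/mol of the barrier at ωB97M-V/def2-TZVP in eight of ten or more of these steps: allow for as much on a next step of the class. For this step the sum is 9.7 kcal/mol and the barrier at ωB97M-V/def2-TZVP 10.1 kcal/mol: 0.4 kcal/mol apart, within the allowance; that allowance is the span's longer side: a step can lie beyond the nearer end of the span and within the allowance; without the median added the miss is 0.4 kcal/mol; this step is itself among the 96 steps counted.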